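`CC[C:4]#[N+:9][CH2-:6].CC(C)(C)[C:8]#[CH:7]>>CC[C:4]1=[N:9][CH2:6][C:8](C(C)(C)C)=[CH:7]1`

`CC[C:4]#[N+:9][CH2-:6].C[Si](C)(C)[C:8]#[CH:7]>>CC[C:4]1=[N:9][CH2:6][C:8]([Si](C)(C)C)=[CH:7]1`

As drawn, from left to right, either reaction is a 1,3-dipolar cycloaddition of a nitrile ylide to an alkyne.

Both the tert-butyl member and the trimethylsilyl member start from the same nitrile ylide: an ethyl group on C4, C4 triple-bonded to N9, and N9 joined to the methylene carbon C6. As drawn, N9 carries the plus charge and C6 the minus charge. The partner in each case is a terminal alkyne, with C7 bearing the hydrogen and C8 bearing the substituent. The same two bonds form in both reactions: C4-C7 joins the nitrile carbon to the hydrogen-bearing alkyne carbon, and C6-C8 joins the methylene carbon to the substituted alkyne carbon. No bond is drawn as breaking. C7-C8, a triple bond in the alkyne, stands as a double bond in the product, and so does C4-N9, drawn as a triple bond in the nitrile ylide. The one group that changes sits directly on C8, an atom that gains a new bond: the tert-butyl member has a tert-butyl group there, attached through its quaternary carbon, and the trimethylsilyl member has a trimethylsilyl group, attached through silicon. Each product is a neutral five-membered ring with one nitrogen and two double bonds, and it carries the changed group on a ring carbon of its carbon-carbon double bond.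

No structure is optimised anew for either level: the geometries are those of B3LYP-D3(BJ)/def2-SVP; the barriers are given in electronic energy, in the gas phase; a gap is called only where it is larger than 1.0 kcal/mol; the zero of both barriers is the separated molecules.

The tert-butyl member's barrier stands at 10.7 kcal/mol and the trimethylsilyl member's at 6.2 kcal/mol at M06-2X/def2-TZVP: the trimethylsilyl member has the lower barrier, by 4.5 kcal/mol.

For the tert-butyl member the barrier at ωB97M-V/def2-TZVP is 10.1 kcal/mol, for the trimethylsilyl member it is 6.0 kcal/mol, a gap of 4.1 kcal/mol with the trimethylsilyl member as the lower.

Going from M06-2X/def2-TZVP to ωB97M-V/def2-TZVP, the barrier of the tert-butyl member moves by -0.6 kcal/mol, that of the trimethylsilyl member by -0.2 kcal/mol; taken as the trimethylsilyl member's barrier less the tert-butyl member's, the gap is -4.5 kcal/mol at M06-2X/def2-TZVP and -4.1 kcal/mol at ωB97M-V/def2-TZVP, a move of 0.4 kcal/mol.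

For the 327 pairs counted in this class, which 302 reactions make up, by size, the median move is 0.4 kcal/mol for a barrier and 0.2 kcal/mol for a gap, and eight gaps of ten move by 0.3 kcal/mol or less; 203 of the pairs have a gap that is called at M06-2X/def2-TZVP: at ωB97M-V/def2-TZVP the order is kept in 195 of these, turned round in none and too close to call in 8; this pair is among those counted.

Where a further pair of the class comes in, the gap at M06-2X/def2-TZVP carries over to ωB97M-V/def2-TZVP as it is, within 0.3 kcal/mol in eight cases of ten; a single barrier is another matter: its median move, 0.4 kcal/mol, is at least twice the gap's, 0.2 kcal/mol; how true either level is lies outside these numbers.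

This pair's own move of the gap, 0.4 kcal/mol, lies beyond the 0.3 kcal/mol that covers eight cases of ten; the trimethylsilyl member has the lower barrier at M06-2X/def2-TZVP and at ωB97M-V/def2-TZVP alike: the order holds.

How often such an estimate holds was counted on some computed cases of the class; for further cases it may hold less often.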